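`O=[C:9]1[CH2:1][C@@:2](c2ccccc2)(c2ccc(Br)cc2)[O:8]1>>O=[C:9]=[O:8].Brc1ccc([C:2](c2ccccc2)=[CH2:1])cc1`

`N#Cc1ccc([C@@:2]2(c3ccccc3)[CH2:1][C:9](=O)[O:8]2)cc1>>N#Cc1ccc([C:2](c2ccccc2)=[CH2:1])cc1.O=[C:9]=[O:8]`

Read from left to right, both reactions drawn here are of one class: each is a loss of carbon dioxide from a beta-lactone ([2+2] cycloreversion to an alkene).

Both reactions share the same ring and the same reacting atoms. Each reactant is a beta-lactone, a four-membered cyclic ester. Around the ring run the carbonyl carbon C9, the methylene carbon C1, the quaternary carbon C2 and the ring oxygen O8, which closes back onto C9. C9 also carries the carbonyl oxygen outside the ring. C2 bears two aryl rings, and one of them is an unsubstituted phenyl group in the 4-bromophenyl member and in the 4-cyanophenyl member alike. Two bonds break in each reaction, C1-C9 and C2-O8, and the ring opens into two fragments. As drawn, no bond forms between atoms that were previously unbonded. C1-C2 rises to a double bond, and O8-C9 rises to a double bond. The fragment made of C9, O8 and the carbonyl oxygen is carbon dioxide, the same product in both reactions. The other product is an alkene with a methylene end at C1 and both aryl rings on C2. The one change lies in the second aryl ring on C2: the 4-bromophenyl member has a bromine atom on it, and the 4-cyanophenyl member has a cyano group, each at the ring position opposite the bond to C2. That aryl ring stands directly on C2, an atom at which a bond breaks, while the bromine atom or the cyano group lies further off, with the aryl ring between it and C2.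

Gaps of 1.0 kcal/mol or less are left uncalled; every barrier below is an electronic energy in the gas phase; either member's barrier starts from the reactant at its lowest located minimum; the energies at both levels rest on the geometries optimised at B3LYP-D3(BJ)/def2-SVP. At B3LYP-D3(BJ)/def2-SVP one finds a barrier of 27.2 kcal/mol for the 4-bromophenyl member and of 28.5 kcal/mol for the 4-cyanophenyl member: the two lie 1.3 kcal/mol apart, and the 4-bromophenyl member has the lower barrier. At ωB97M-V/def2-TZVP the barrier is 34.8 kcal/mol for the 4-bromophenyl member and 36.1 kcal/mol for the 4-cyanophenyl member: the two lie 1.3 kcal/mol apart, and the 4-bromophenyl member has the lower barrier. The barriers move by +7.6 kcal/mol for the 4-bromophenyl member and by +7.6 kcal/mol for the 4-cyanophenyl member between B3LYP-D3(BJ)/def2-SVP and ωB97M-V/def2-TZVP; the gap, the 4-cyanophenyl member's barrier less the 4-bromophenyl member's, stays at +1.3 kcal/mol: unchanged to the tenth. For the 196 pairs counted in this class, which 106 reactions make up, the same change of level moves a barrier by 6.1 kcal/mol in the median and a pair's gap by 0.8 kcal/mol, sizes without sign; eight of ten gaps move by 2.0 kcal/mol or less; among the 151 pairs with a called gap at B3LYP-D3(BJ)/def2-SVP the order is the same at ωB97M-V/def2-TZVP for 119, the other way round for 4 and too close to call for 28; this pair is one of those counted. Where a further pair of the class comes in, the gap at B3LYP-D3(BJ)/def2-SVP carries over to ωB97M-V/def2-TZVP as it is, within 2.0 kcal/mol in eight cases of ten; a single barrier is another matter: its median move, 6.1 kcal/mol, is at least twice the gap's, 0.8 kcal/mol; these numbers leave aside how near either level comes to the truth. This pair's gap moves by 0.0 kcal/mol, within the allowance of 2.0 kcal/mol; the 4-bromophenyl member has the lower barrier at B3LYP-D3(BJ)/def2-SVP and at ωB97M-V/def2-TZVP alike: the order holds.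

How often such an estimate holds was counted on some computed cases of the class; for further cases it may hold less often.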